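`O=[S@:7](C(F)F)[O:4][CH2:6][C:8]#[CH:9]`

C9-S7 has to form and C6-O4 has to break in `O=[S@:7](C(F)F)[O:4][CH2:6][C:8]#[CH:9]>>O=[S@@:7](C(F)F)([CH:9]=[C:8]=[CH2:6])=[O:4]`. What does that ask of the atoms? On the left, S7 carries the difluoromethyl group, a doubly bonded oxygen and O4, and O4 links it to the methylene carbon C6. C6 is joined to C8, and C8 is triply bonded to the chain end C9. On the right, S7 is bonded to C9, and O4 is a second doubly bonded oxygen on S7. C8-C6 rises to a double bond, O4-S7 rises to a double bond, and C9-C8 goes from a triple to a double bond. The carbon that loses oxygen and the carbon that gains sulfur stand at opposite ends of the three-carbon chain.

The step drawn here, read from left to right, is a [2,3] rearrangement of a propargyl sulfinate to an allenyl sulfone.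

The saddle point and the minima on both sides were optimised at B3LYP-D3(BJ)/def2-SVP. At the saddle point the reacting atoms form a ring of five atoms: S7, O4, C6, C8 and C9. Three things are open. How high is that saddle point above the reactant? What energy separates the two ends of the step? And how far do these two numbers depend on the level?

Read every energy as electronic energy at B3LYP-D3(BJ)/def2-SVP in the gas phase unless the sentence names something else, and every barrier as measured from the reactant at its lowest located minimum. The climb to the saddle point comes out as a barrier in electronic energy above the reactant at its lowest located minimum at B3LYP-D3(BJ)/def2-SVP in the gas phase that comes to 36.7 kcal/mol. The balance between the two ends is a reaction energy in electronic energy between the reactant and the product, each at its lowest located minimum at B3LYP-D3(BJ)/def2-SVP in the gas phase that comes to 0.3 kcal/mol.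

A sceptic asks next what a change of basis set alone does to these numbers. The same structures serve again, now for single points. For the climb, the calculation gives a barrier in electronic energy above the reactant at its lowest located minimum at B3LYP-D3(BJ)/def2-TZVP//B3LYP-D3(BJ)/def2-SVP in the gas phase that comes to 29.9 kcal/mol. What sign does the reaction energy carry here? The two ends stand at a reaction energy in electronic energy between the reactant and the product, each at its lowest located minimum at B3LYP-D3(BJ)/def2-TZVP//B3LYP-D3(BJ)/def2-SVP in the gas phase that comes to -13.9 kcal/mol. And the size of the shift in the barrier? Going from B3LYP-D3(BJ)/def2-SVP to B3LYP-D3(BJ)/def2-TZVP//B3LYP-D3(BJ)/def2-SVP, in electronic energy in the gas phase, lowers the barrier, counted from the reactant at its lowest located minimum, by 6.8 kcal/mol.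

That leaves another functional with its own basis set, again as single points on the same structures. Here the saddle point stands at a barrier in electronic energy above the reactant at its lowest located minimum at M06-2X/6-311+G(d,p)//B3LYP-D3(BJ)/def2-SVP in the gas phase that comes to 40.3 kcal/mol. Between reactant and product lies a reaction energy in electronic energy between the reactant and the product, each at its lowest located minimum at M06-2X/6-311+G(d,p)//B3LYP-D3(BJ)/def2-SVP in the gas phase that comes to 2.2 kcal/mol. How large is this shift, and in which direction? Going from B3LYP-D3(BJ)/def2-SVP to M06-2X/6-311+G(d,p)//B3LYP-D3(BJ)/def2-SVP, in electronic energy in the gas phase, raises the barrier, counted from the reactant at its lowest located minimum, by 3.6 kcal/mol. Outside that comparison, ωB97M-V/def2-TZVP, which benchmarks usually find more accurate, gives this step a barrier of 31.5 kcal/mol and a reaction energy of -12.3 kcal/mol on the same geometries. In electronic energy the step is therefore downhill, not uphill.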